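Question: for the loss of carbon dioxide from `C=[CH:4][C:7](=O)[O:5][C:2](N)=O`, giving `C=[CH:4][C:2](N)=O` and `O=[C:7]=[O:5]`, how long are the changing bonds at the saddle point, how far has each come there, and how high is the barrier?

The forecaster thought of a cyclic shift of the carbamoyl carbon coupled to the release of a very stable small molecule. As drawn, the reactant has C2 bonded to O5, O5 bonded to C7, and C7 bonded to the vinylic carbon C4. In the products C2 is bonded to C4, while C7 and O5 belong to carbon dioxide. The bond C2-C4 forms. The bonds C7-C4 and C2-O5 break. The reacting atoms C2, O5, C7 and C4 make up a ring of four atoms at the transition state.

The forecaster reasoned that a ring of this size would give poor orbital overlap. It thought that polarisation between C2 and C4 would help only a little. The forecaster argued that two strong sigma bonds would have to give at once, so the barrier should be high. For the lengths, the forecaster expected bond formation to a vinylic carbon to be slow to develop, so that C2-C4 should be fairly long at the transition state. It expected C2-O5 to be clearly stretched there. On the position, the forecaster thought that the release of carbon dioxide would push the transition state toward the reactant side, but it reasoned that the four-centre geometry would force all the bonds to be changed to about the same degree. The forecaster concluded that the transition state would be central.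

Bond orders (Wiberg, IAO basis) and IAO charges are ours, at B3LYP-D3(BJ)/def2-SVP on the geometries of the RGD1 data set. The saddle point and the energies are that set's own: electronic energies at B3LYP-D3/TZVP in the gas phase, each side as the set optimised it, each molecule on its own. The set assigned the saddle point to this reaction with a trained classifier, and it reports no path followed from it at a DFT level.

The forming bond comes up to begin with: the optimised saddle point has a C2-C4 distance of 1.91 Å at the transition state. On this length, the forecast of 2.05 Å for C2-C4 came out 0.14 Å too long, which counts as a hit. The breaking bond to oxygen shows a C2-O5 distance of 2.09 Å. The forecast of 1.85 Å for C2-O5 came out 0.24 Å too short. The other breaking bond completes the ring, with a C7-C4 distance of 1.63 Å.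

How far has each bond come at the saddle point? By the bond orders, C2-C4 has made 45% of its change in bond order, and C7-C4 has made 29% of its change in bond order. For the bond to oxygen, C2-O5 has made 78% of its change in bond order. The bonds have thus changed less evenly than the forecaster expected. Over the set, the three forming and breaking bonds have made 51% of their change in bond order on average. As to where the saddle point stands between the two sides, the blind forecast that the transition state would be central holds: the transition state is central.

Now the energies. For the step as written the calculation gives a reaction energy of -12.5 kcal/mol. The back reaction faces a 77.7 kcal/mol reverse barrier above the separate products. In the forward direction the saddle point stands at a barrier of 65.2 kcal/mol above the reactant. For this height, the blind forecast of 47.0 kcal/mol for the barrier came out 18.2 kcal/mol too low.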